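`CC[C:8]1=[CH:2][CH:5]=[CH:6]C1.O=C[CH:9]=[CH2:3]`

Six atoms carry every change in this step: C8, C2, C5 and C6 of the diene `CC[C:8]1=[CH:2][CH:5]=[CH:6]C1`, and C9 and C3 of the alkene partner `O=C[CH:9]=[CH2:3]`. At the saddle point these reacting atoms close a ring of six, in the exo arrangement with the aldehyde partner s-cis. Reading the drawn structures, C8-C9 forms and C6-C3 forms. C8-C2 drops to a single bond, C5-C6 drops to a single bond, and C9-C3 drops to a single bond. C2-C5 rises to a double bond. C8 bears the ethyl group and C9 bears the aldehyde group, so these two substituted carbons end up as neighbours in the bicyclic product `CC[C@@]12C=C[C@@H](C[C@@H]1C=O)C2`.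

That much is bookkeeping. What has to be known next is a height, and a height means nothing until its convention is fixed. The convention is this: what follows is electronic energy at B3LYP-D3(BJ)/def2-SVP in the gas phase wherever nothing else is named, with each barrier counted from the separated molecules. The saddle point and the minima on both sides were optimised at that level, and every other level named below is a single point on those structures.

How high is the barrier at the level of the geometries, and what does each other level make of it? The answer comes as a series: keeping the structures of the saddle point and of the minima on both sides as B3LYP-D3(BJ)/def2-SVP gave them, the barrier in electronic energy above the separated molecules in the gas phase is 5.2 kcal/mol at B3LYP-D3(BJ)/def2-SVP, 9.8 kcal/mol at M06-2X/6-311+G(d,p), 11.7 kcal/mol at M06-2X/def2-TZVP, 12.3 kcal/mol at ωB97M-V/def2-TZVP and 13.1 kcal/mol at ωB97X-D/def2-TZVP.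

What does the step release? At the geometry's own level the calculation finds a reaction energy of -25.5 kcal/mol in electronic energy between the separate, relaxed molecules of the two sides at B3LYP-D3(BJ)/def2-SVP in the gas phase. Next stands a reaction energy of -27.8 kcal/mol in electronic energy between the separate, relaxed molecules of the two sides at M06-2X/6-311+G(d,p)//B3LYP-D3(BJ)/def2-SVP in the gas phase. Then comes a reaction energy of -25.2 kcal/mol in electronic energy between the separate, relaxed molecules of the two sides at M06-2X/def2-TZVP//B3LYP-D3(BJ)/def2-SVP in the gas phase. A fourth value is a reaction energy of -28.2 kcal/mol in electronic energy between the separate, relaxed molecules of the two sides at ωB97M-V/def2-TZVP//B3LYP-D3(BJ)/def2-SVP in the gas phase. The fifth is a reaction energy of -26.0 kcal/mol in electronic energy between the separate, relaxed molecules of the two sides at ωB97X-D/def2-TZVP//B3LYP-D3(BJ)/def2-SVP in the gas phase.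

How far does each barrier stand from that of the geometry's own level? Taking the levels in the same order, set against B3LYP-D3(BJ)/def2-SVP, M06-2X/6-311+G(d,p)//B3LYP-D3(BJ)/def2-SVP raises the barrier, counted from the separated molecules, by 4.6 kcal/mol, both in electronic energy in the gas phase. Set against B3LYP-D3(BJ)/def2-SVP, M06-2X/def2-TZVP//B3LYP-D3(BJ)/def2-SVP raises the barrier, counted from the separated molecules, by 6.6 kcal/mol, both in electronic energy in the gas phase. Set against B3LYP-D3(BJ)/def2-SVP, ωB97M-V/def2-TZVP//B3LYP-D3(BJ)/def2-SVP raises the barrier, counted from the separated molecules, by 7.1 kcal/mol, both in electronic energy in the gas phase. Set against B3LYP-D3(BJ)/def2-SVP, ωB97X-D/def2-TZVP//B3LYP-D3(BJ)/def2-SVP raises the barrier, counted from the separated molecules, by 7.9 kcal/mol, both in electronic energy in the gas phase.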